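Four bonds have to change in `CO[C:2]1=[CH:8][O:3][C:7]1(C)C>>CO[C:2]([CH:8]=[O:3])=[C:7](C)C`: O3-C7, O3-C8, C2-C7 and C8-C2.

The step drawn here, read from left to right, is a four-electron ring opening of a 2H-oxete.

What is the molecule on the left? It is a neutral ring of four atoms, three carbons and one oxygen. Going round the ring, the atoms run C2, C8, O3, C7, and C7 is joined back to C2. The ring holds one double bond, between C2 and C8. All the other ring bonds are drawn single, and O3 is the ring atom with a single bond to each of two carbons, C8 and C7.

Which bond is lost? O3-C7 breaks, and that opens the ring. It is the one connection that disappears. No new connection appears between atoms that were apart on the left: each of the other three bonds joins the same two atoms on both sides of the arrow.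

What happens to those three bonds? O3-C8 rises to a double bond. C2-C7 rises to a double bond. C8-C2 drops to a single bond. Counted as drawn, the one double bond on the left has become two on the right.

What is the molecule on the right? It is an open chain and an isomer of the reactant, an unsaturated aldehyde. C8 and O3 make up the aldehyde group. C8 is attached to C2, and C2 is doubly bonded to C7, so the single bond C8-C2 stands between the two double bonds.

What do the reacting atoms carry? C2 bears a methoxy group, joined through the oxygen of that group, on both sides of the arrow. C7 bears two methyl groups on both sides as well. On the left, C7 is a saturated ring carbon bonded to O3, C2 and those two methyl groups; on the right, it is the dimethyl end of the carbon-carbon double bond. The methoxy group therefore sits on the direct neighbour of the carbon that gives up O3. C2 and C7 carry no hydrogen. C8 carries one hydrogen, on the left as a ring atom and on the right as the aldehyde carbon. O3 carries no group of its own.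

A bond's progress is the share made of its change in Wiberg bond order from end to end of the path; the energies, electronic, in the gas phase, at B3LYP-D3(BJ)/def2-SVP, count from the minimum at the reactant end of the path.

The barrier comes to 27.3 kcal/mol, the reaction energy to -26.2 kcal/mol.

The saddle point has O3-C7 at 2.06 Å (bond order 0.46).

52%: so far the breaking bond has come at the saddle point; over 224 steps of the class, computed alike, the median is 48%, and the middle eight tenths run from 45% to 57%: this step lies inside that span.

These steps split at their median reaction energy, -27.5 kcal/mol: the more downhill half has its saddle points at a median of 48%, the other half at 51%: 3 points apart, the more downhill half the less far along, but step by step the tie is weak (a correlation of +0.29 between reaction energy and progress; under +0.50): in this class the two halves do not part clearly; this step is of the less downhill half.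

Three classes computed alike, in the order of their median reaction energies, each with that median and with the median of how far the bonds have come at its saddle points: 72 steps of the kind a diimide reduction of an alkyne: -89.3 kcal/mol, 15%; this step's own class, 224 steps: -27.5 kcal/mol, 48%; 31 steps of the kind a 1,5-shift of a silyl group between the two oxygens of a silyl enol ether of a 1,3-dicarbonyl compound: +0.7 kcal/mol, 50%.

A next step of this step's class has 9 points to allow for around the class's median: eight of ten or more of its steps keep within that.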